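`C[C:2](C)=[N+:9](C1CC1)[BH3-:7]`

One change separates the two reactions: the group on N9. The cyclopropyl member starts from `[BH3-][N+](=C(C)C)C1CC1`, the 2-furyl member from `[BH3-][N+](=C(C)C)c1ccco1`. The first carries a three-membered carbon ring, the second a five-membered ring with one oxygen, bound through the ring carbon next to that oxygen. Nothing else differs: two methyl groups on the carbon end of the double bond, a boron with three hydrogens on the nitrogen.

With labels, the step reads `C[C:2](C)=[N+:9](C1CC1)[BH3-:7]>>C[CH:2](C)[N:9](C1CC1)[BH2:7]` for the cyclopropyl member and `C[C:2](C)=[N+:9](c1ccco1)[BH3-:7]>>C[CH:2](C)[N:9](c1ccco1)[BH2:7]` for the 2-furyl member. One hydrogen, H7, goes from boron to carbon: B7-H7 breaks and H7-C2 forms. C2-N9 drops to a single bond.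

Where does the change sit? N9 is bonded to both C2 and B7, the two atoms that trade H7. N9 itself keeps the same three neighbours as drawn. The varied group therefore stands next to both ends of the transfer, on an atom that holds neither the forming nor the breaking bond.

Open questions. Does the group on N9 touch the barrier, and in which direction? Does the saddle point differ between the members? Where does each step end?

Convention for everything below: energies are given in electronic energy at ωB97M-V/def2-TZVP//B3LYP-D3(BJ)/def2-SVP in the gas phase, unless something else is named, and a barrier is counted from the reactant at its lowest located minimum. In the calculation, from the cyclopropyl member to the 2-furyl member the barrier in electronic energy above the reactant at its lowest located minimum at ωB97M-V/def2-TZVP//B3LYP-D3(BJ)/def2-SVP in the gas phase goes down by 2.1 kcal/mol, from 23.8 kcal/mol to 21.7 kcal/mol.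

Now the saddle point of each member, and for that, charges are IAO charges and bond orders are Wiberg bond orders in the IAO basis, at B3LYP-D3(BJ)/def2-SVP. The group stands on N9, and C2 is the neighbour that takes up H7. The bond to ask about is H7-C2, and then B7-H7 on the boron side. How far has H7-C2 come in each member? And B7-H7, at the other neighbour of N9? What charge sits on B7, H7 and C2, and how evenly do the two bonds change? Along the path, the transition state is early in both members. For those bonds and atoms, the two members are about the same in the mean share of their change in bond order that the two forming and breaking bonds have made, the charge on B7, the charge on H7, the charge on C2 and the synchronicity, all at the transition state.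

Now the end of the step. The products are `[BH2:7][N:9]([CH:2](C)C)C1CC1` and `[BH2:7][N:9](c1ccco1)[CH:2](C)C`: C2 holds the former H7 and the two methyl groups, and B7 stays on N9 with two hydrogens. The reaction energy in electronic energy between the reactant and the product, each at its lowest located minimum at ωB97M-V/def2-TZVP//B3LYP-D3(BJ)/def2-SVP in the gas phase for the 2-furyl member, -27.8 kcal/mol, is lower than that for the cyclopropyl member, -24.0 kcal/mol.

How far does the gap between the members hang on the method? For the second set of barriers, the barrier in electronic energy above the reactant at its lowest located minimum at B3LYP-D3(BJ)/def2-SVP in the gas phase for the 2-furyl member, 23.2 kcal/mol, is lower than that for the cyclopropyl member, 25.4 kcal/mol.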